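How high is the barrier on this ring? I turn to the drawing.

`C(=O)(C)[O:5][C@H:3]1[C@@H:11]([C@H:2]([C@H:4]([O:10][C@H]2[C@H](C=C)C3=CCOC(C3=CO2)=O)[O:9][C@@H:8]1[CH2:1]NC(C)=O)[O:6]C(C)=O)[O:7]C(=O)C`

I read the moving part first. It is the ring C4-C2-C11-C3-C8-O9. The motion is a tetrahydropyran ring moving out of its chair. O9 is the ring oxygen, and C4 is the carbon that holds both O9 and O10. From O10 the chain runs out to a fused bicyclic part that carries a vinyl group. The source of the energies and structures is OrbMol v2, a neural network potential. I go round the ring. C2, C11 and C3 each hold an acetate, through O6, O7 and O5. C8 holds C1, the start of an acetamidomethyl arm. In the chair, O10 on C4 is equatorial, O6 on C2 is equatorial, O7 on C11 is equatorial, O5 on C3 is equatorial and C1 on C8 is equatorial. The ring begins as a chair and finishes as a twist-boat.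

The forecaster started from the chair, judged it as comfortable as this ring could be, and reasoned that any departure from it had to cost energy. On the way out, the forecaster saw the ring crossing a half-chair-like or envelope region, with torsions around C2-C11 and C11-C3 forced towards eclipsing and the neighbouring acetate oxygens O6, O7 and O5 pressed together or pushed pseudo-axial. The ring oxygen O9 seemed a slight help to the forecaster, as bonds to oxygen carry less torsional strain and crowding than a carbon position, while crowding among the substituents was taken to add about as much back, leaving the barrier near that of plain cyclohexane. At C4 the forecaster noted that O10 gained nothing at the start from the ring oxygen lone pair, and that a tilt towards pseudo-axial in the twist-boat could recover some of that preference and lower the end point. The aglycone on O10 and the arm on C8 were thought free to swing away. The forecaster also pictured the amide hydrogen on the arm finding an acetate carbonyl, such as the one on O5, or a ring oxygen, in a contact probably kept or improved in the twist-boat.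

Now I check that reasoning against the calculation. Values are gas-phase electronic energy, counted from the starting form. The chair faces a climb of 7.1 kcal/mol to the saddle point. A single initial conformer stands behind the barrier. The forecast of 11.0 kcal/mol for the barrier was 3.9 kcal/mol too high. Next I take the end point. The end lies 1.7 kcal/mol above the start. For end minus start the guess stood at 6.0 kcal/mol, 4.3 kcal/mol too high. The potential imitates ωB97M-V with def2-TZVPD. I also note a barrier of 5.4 kcal/mol for the way back. Then I turn to the geometry of the ring. The total pucker of the ring reads 0.49 Å in the transition state, against 0.56 Å in the chair and 0.69 Å in the twist-boat. This is the first leg of a ring inversion; the way on to the other chair was not computed.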